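Which bonds have to be made and broken in `C[C:7](=O)[N:1](C)/[CH:4]=[N:9]/c1ccccc1Cl>>C[C:7](=O)[N:9](c1ccccc1Cl)/[CH:4]=[N:1]/C`? C7-N9 has to form and C7-N1 has to break. The step drawn here, read from left to right, is a 1,3-shift of an acyl group between the two nitrogens of an amidine.

Now take the reactant atom by atom. What does N1 carry? It has three single bonds: one to a methyl group, one to C7 and one to C4. And C7? It is the carbonyl carbon of an acetyl group, holding a doubly bonded oxygen and a methyl group, and its remaining bond runs to N1. C4 is the carbon between the two nitrogens. It bears one hydrogen, a single bond to N1 and a double bond to N9. What about N9? It carries no acyl group in the reactant, just that double bond to C4 and a single bond to a benzene ring. You will find a chlorine on that ring, on the carbon next to the one attached to N9.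

What must happen between the nitrogens and C4? N1-C4 rises to a double bond, and C4-N9 drops to a single bond. Does any hydrogen move? No: the hydrogen on C4 stays where it is, and the acetyl group keeps its carbonyl oxygen and its methyl group. Reactant and product are isomers.

What is new in the product? N9 now bears three single bonds, to C7, to C4 and to the chlorinated benzene ring, while N1 bears its methyl group and a double bond to C4.

Barriers from the reactant at its lowest located minimum, in electronic energy, in the gas phase, on geometries optimised at B3LYP-D3(BJ)/def2-SVP. At B3LYP-D3(BJ)/def2-SVP this step's barrier is 38.6 kcal/mol, at B3LYP-D3(BJ)/def2-TZVP 39.0 kcal/mol: a move by +0.4 kcal/mol. Of its class 68 steps are computed alike: for them that move has a median of +0.2 kcal/mol, and eight of ten lie between -0.5 kcal/mol and +1.0 kcal/mol: this step lies inside that span. Between B3LYP-D3(BJ)/def2-SVP and B3LYP-D3(BJ)/def2-TZVP the class's median move is small, +0.2 kcal/mol: on a next step of this class computed alike it is the allowance that counts: 0.8 kcal/mol around the barrier at B3LYP-D3(BJ)/def2-SVP with the median added, as in eight of ten or more of these steps. For this step the sum is 38.8 kcal/mol and the barrier at B3LYP-D3(BJ)/def2-TZVP 39.0 kcal/mol: 0.2 kcal/mol apart, within the allowance; with nothing added the two barriers lie 0.4 kcal/mol apart; this step is itself among the 68 steps counted.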